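How high a barrier stands between these two molecules and their product? The step as drawn is `c1c(cccc1O)[C@H](CC(c1ccc(cc1)O)=O)[CH:2]=[CH2:5].C1CCC([C:1]#[N+:7][O-:9])CC1>>C(C(c1ccc(cc1)O)=O)[C@@H](c1cccc(O)c1)[C@H:2]1[O:9][N:7]=[C:1](C2CCCCC2)[CH2:5]1`. This is a cycloaddition of a nitrile oxide to a terminal alkene.

Read the left side atom by atom. In the substrate the alkene is C2 and C5: C5 is the terminal carbon with two hydrogens, and C2 carries one hydrogen and is bonded to a stereocentre. That stereocentre holds a hydroxyphenyl ring and a methylene group attached to a ketone, and the other side of the ketone is a second hydroxyphenyl ring. In the cyclohexyl nitrile oxide the chain runs C1, N7, O9. C1 carries the cyclohexane ring, N7 bears a formal positive charge and O9 a formal negative one.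

Now compare the two sides. C5-C1 and C2-O9 are new bonds. C5-C2 turns into a single bond, and C1-N7, a triple bond on the left, is drawn as a double bond on the right. The product carries a new five-membered ring. The ring carbon bonded to oxygen is a new stereocentre. The ketone and both hydroxyl groups are drawn the same on both sides. Behind the coordinates and energies stands OrbMol v2, a neural network potential. The potential approximates ωB97M-V/def2-TZVPD. A small network taught on like steps at the potential's target DFT level corrected geometries and energies alike.

How long are the new contacts at the saddle point? The saddle point shows C5-C1 of length 2.15 Å and C2-O9 at 2.33 Å. Beside these stand C5-C1 measuring 1.50 Å at the product end and C2-O9 measuring 1.45 Å at the path's product end.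

The charges and the Wiberg bond orders are those of GFN2-xTB. How much bond does each new contact have in that picture? The saddle point has a bond order of 0.27 for C5-C1 at the saddle and a bond order of 0.18 for C2-O9. And what of the bonds in the reactants, C5-C2, C1-N7 and N7-O9? Here the computation shows a bond order of 1.69 for C5-C2 in the transition structure, a bond order of 2.11 for C1-N7 and a bond order of 1.34 for N7-O9.

Which partner hands electrons to the other in that same picture? The substrate has given up electron density at the saddle point, and the cyclohexyl nitrile oxide has taken up electron density at the saddle point.

The opening question needs an energy. Barriers count from the two partners' complex, in gas-phase electronic energy. The calculation shows a 20.7 kcal/mol barrier. And where does the step finish? It finishes with a reaction energy that comes to -43.1 kcal/mol from the first minimum to the last. The start is one located arrangement of the partners, in one conformer, which need not be the lowest.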